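I take the step as drawn: `c1cc(/[CH:7]=[CH:1]/[C:6](=[O:3])CC(=O)/C=C/c2ccc(cc2)N2CCN(C)CC2)ccc1N1CCN(C)CC1.COC(C[S-:2])=O>>C1N(C)CCN(c2ccc(cc2)[C@H:7](/[CH:1]=[C:6](\[O-:3])CC(/C=C/c2ccc(cc2)N2CCN(CC2)C)=O)[S:2]CC(OC)=O)C1`. As drawn, the step is a conjugate addition of a thiolate to an unsaturated carbonyl compound.

First thought on these structures: the forecaster reasoned that a soft sulfur anion would add to one arm of a symmetric bis-enone with no proton transfer. It reasoned that charge would move through C1 and C6 onto O3. The forecaster was given the drawings, the bonds that change, the method and what was asked, and no number.

I start with the barrier. It thought the piperazine nitrogen on the aryl group would push density into the enone and make C7 less electrophilic. It argued that attack would sacrifice the conjugation between the aryl ring and the alkene. The forecaster judged that the nearby ester group would make the thiolate a fairly stabilized anion. It reasoned that the second carbonyl group could help with the developing charge through its field effect. It assumed that the acidic methylene hydrogens could interact with the anion. But it reasoned that those same contacts would also hold the partners tightly. It thought the localized sulfur charge would have to spread out partly in the gas phase. The forecaster concluded that the barrier would be clearly above zero.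

Now the new bond, again in its reasoning. It expected the addition to be mildly favorable or close to thermoneutral. It inferred a transition state neither very early nor very late. It reasoned that a forming bond to sulfur would be stretched well beyond its final length at the transition state.

I take those two expectations to the drawing and then to the calculation. In the reactants S2 bears the negative charge. In the product O3 bears it, and C7-S2 is a new bond.

Gas-phase electronic energy is meant, measured from the complex of both partners. Behind energies and structures stands OrbMol v2 (a neural network potential). The potential was fitted to ωB97M-V with def2-TZVPD. A small network trained on similar steps at the potential's target DFT level corrected geometries and energies alike.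

I ask for the height first. The calculation finds a barrier that comes to 11.0 kcal/mol. The blind forecast of 10.0 kcal/mol for the barrier lay 1.0 kcal/mol too low. The step comes with a 0.4 kcal/mol reaction energy, between the minima at either end. A single arrangement and conformer of the partners was followed, and a lower one is not ruled out.

Next I want a scale for the bonds. GFN2-xTB provided both the charges and the Wiberg bond orders. The new bond shows a bond order of 0.34 for C7-S2 at the saddle point. The rest of the chain shows a bond order of 1.47 for C7-C1, a bond order of 1.25 for C1-C6 and a bond order of 1.62 for C6-O3. Turning to the two partners, the thioglycolate thiolate has given up electron density at the transition state, and the substrate has taken up electron density at the transition state.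

One distance remains, and I commit to it now. The optimised structures give C7-S2 of length 1.88 Å at the product end of the path. Beside that I set C7-S2 measuring 2.46 Å in the transition state. The guess of 2.40 Å for C7-S2 proved 0.06 Å too short. The saddle point lies below the separated partners.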